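Which bonds does this step change, and what does the calculation give for it? The reactant `N#CCS[C:9]([O:5][CH2:7][CH:4]=[CH2:1])=[S:8]` has an allyl group on O5, joined through its methylene carbon C7, and a thiocarbonyl sulfur S8 double-bonded to C9; the third substituent on C9 is a sulfur carrying a cyanomethyl group. The product `N#CCS[C:9](=[O:5])[S:8][CH2:1][CH:4]=[CH2:7]` has the allyl group on S8, joined through C1, the carbon that is the terminal methylene of the reactant, and a carbonyl oxygen O5 double-bonded to C9. As drawn, from left to right, this step is a [3,3] rearrangement of an O-allylic thiono compound to the S-allylic thiolo compound, drawn as one step. S8-C1 is the new bond on the product side, and O5-C7 is gone. C4-C1 drops to a single bond and C7-C4 rises to a double bond. C7 is the terminal methylene of the product. C9-O5 rises to a double bond, and S8-C9 drops to a single bond. The reacting atoms S8, C9, O5, C7, C4 and C1 form a ring of six atoms at the transition state, in a chair. C1 and C7 each bear two hydrogens and C4 bears one, and no substituent sits on the allyl unit. Energies, geometries and harmonic frequencies alike come from B3LYP-D3(BJ)/def2-SVP, gas phase; each reaction energy is the difference between the reactant and the product, each at its lowest located minimum: what the product side has, less what the reactant side has; in this class one molecule becomes another. For this step the calculation gives a reaction energy of -13.1 kcal/mol in electronic energy and of -14.0 kcal/mol with zero-point energy: its correction is -0.9 kcal/mol. With the count of molecules unchanged no vibration is won from free motion or lost to it; each vibration holds zero-point energy even at absolute zero, and the correction comes from how stiff the vibrations are on either side. For the 14,077 computed steps of whatever class in which one molecule becomes another, the largest with 26 non-hydrogen atoms, the median of the corrections is 0.0 kcal/mol and four in five fall between -0.9 kcal/mol and +1.8 kcal/mol; where no class is known, nothing is added to the electronic reaction energy; keep a margin of 1.8 kcal/mol. Among 344 counted steps of this class the median correction is -0.8 kcal/mol; -1.0 kcal/mol to -0.7 kcal/mol holds four in five; the step told here stands inside that range. To estimate the reaction energy with zero-point energy of a further step of this class, take 0.8 kcal/mol off its electronic reaction energy and allow 0.2 kcal/mol, that range's farthest reach from its median; neither margin says how accurate a reaction energy is at this level: each measures the spread of the correction. On this step the coarser rule adds nothing: -13.1 kcal/mol against -14.0 kcal/mol computed, 0.9 kcal/mol apart, inside the coarser rule's margin of 1.8 kcal/mol. The class's rule yields -13.1 kcal/mol less 0.8 kcal/mol, that is -13.9 kcal/mol, and leaves 0.1 kcal/mol to the computed -14.0 kcal/mol: inside the class's margin of 0.2 kcal/mol; here the class's rule comes nearer.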